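Student: If somebody sees only the drawn structures of this ring expansion, how close can they come to the transition state and to the height of the barrier?

Let us begin with what the forecaster could see, and what not. It had the two structures, `O=C[C:7]1([CH:6]=[O:2])C[CH2:9]1` and `O=C[C:7]1=[CH:6][O:2][CH2:9]C1`, the list of bonds that change, and the method that was going to be used. It had no energy, no distance and no bond order. The drawings themselves say a good deal. The starting material is a three-membered carbon ring, and C7 in it carries two formyl groups. One of these groups holds C6 and O2. C9 is a methylene carbon of the small ring. On the way to the product C7-C9 breaks and C9-O2 forms. C7-C6 rises to a double bond, and C6-O2 drops to a single bond. What comes out is a five-membered ring with one oxygen atom in it, and the other formyl group stays on C7 untouched. The reacting atoms C7, C6, O2 and C9 make up a ring of four atoms at the transition state.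

From there the forecaster reasoned as follows. It pictured the step as a shift of C9 from carbon to oxygen. The forecaster thought that the orbitals of the breaking bond could align only poorly with the carbonyl group until the small ring had largely opened. It therefore expected C7-C9 to be stretched past ordinary bonding at the transition state, and it expected C9-O2 to be still long there. The forecaster argued that the two formyl groups on C7 would take up whatever electron density the cleavage leaves on that atom, so that the bond breaking should cost less than in a plain three-membered ring. It also reasoned that the price of opening the ring bond and the poor overlap toward oxygen would keep the barrier from being small. As for the place of the transition state along the path, the forecaster expected it to be central.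

Now to the calculation, beginning with the geometry. The breaking bond starts from a C7-C9 distance of 1.54 Å at the reactant end of the path. The optimised saddle point has a C7-C9 distance of 2.20 Å at the transition state. The forecast of 2.25 Å for C7-C9 came out 0.05 Å too long, which counts as a hit. The other end of the migrating carbon comes next, and here the saddle point shows a C9-O2 distance of 2.46 Å, on the way to a C9-O2 distance of 1.46 Å at the product end of the path. For this contact, the blind forecast of 2.15 Å for C9-O2 at the transition state came out 0.31 Å too short.

Distances tell only part of it, and bond orders say how much bonding is present. A word on definitions: bond orders are Wiberg bond orders in the IAO basis and charges are IAO charges, at B3LYP-D3(BJ)/def2-SVP. By that count the structure has C7-C9 with a bond order of 0.34 at the transition state and C9-O2 with a bond order of 0.20. Expressed as progress, C7-C9 has made 61% of its change in bond order, while C9-O2 has made 20% of its change in bond order. The two bonds that only change their order stand at C7-C6 with a bond order of 1.24 and C6-O2 with a bond order of 1.66. Averaged, the two forming and breaking bonds have made 41% of their change in bond order on average. On where that places the saddle point along the path, the blind forecast that the transition state would be central holds: the transition state is central.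

That leaves your question about the height. The convention comes before any energy: what follows is electronic energy at ωB97M-V/def2-TZVP on geometries from B3LYP-D3(BJ)/def2-SVP in the gas phase wherever nothing else is named, with each barrier counted from the minimum at the reactant end of the path. The products lie at a reaction energy in electronic energy between the minima at the two ends of the path at ωB97M-V/def2-TZVP//B3LYP-D3(BJ)/def2-SVP in the gas phase that comes to -7.2 kcal/mol. The climb to the four-atom ring comes out as a barrier of 46.9 kcal/mol in electronic energy above the minimum at the reactant end of the path at ωB97M-V/def2-TZVP//B3LYP-D3(BJ)/def2-SVP in the gas phase. Against that number, the blind forecast of 38.0 kcal/mol for the barrier in electronic energy above the minimum at the reactant end of the path at ωB97M-V/def2-TZVP//B3LYP-D3(BJ)/def2-SVP in the gas phase came out 8.9 kcal/mol too low.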